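Let me look at this. Here is what I have: `CC(=O)c1ccc([C@H:2]2[CH2:7][CH:8]=[N:6]2)cc1>>CC(=O)c1ccc(/[CH:2]=[N:6]/[CH:8]=[CH2:7])cc1`. I start with the groups. C2 carries one hydrogen and a benzene ring, and that ring has an acetyl group para to C2. C7 is a methylene group. C8 carries one hydrogen. N6 carries no hydrogen. The ring of the reactant has four atoms.

The step drawn here, read from left to right, is a four-electron ring opening of a 1-azetine.

Now I read off the changes. C7-C2 breaks. C7-C8 rises to a double bond. N6-C2 rises to a double bond. C8-N6 drops to a single bond. No hydrogen moves: C2 and C8 keep one each, and C7 keeps two. The aryl group stays on C2 throughout.

So I have a list of open questions. How long is C7-C2 at the saddle point? How far has it gone towards breaking? Where do the other three bonds stand at that point? Where does the saddle point lie between the two ends? Does charge shift on C7 or C2 on the way? How high is the climb, and where does the step end?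

I take the length now. The optimised structures have C7-C2 measuring 1.57 Å at the reactant end of the path and C7-C2 measuring 2.10 Å at the transition state.

Next, the bond orders. The charges are IAO charges and the bond orders are of Wiberg's kind, in the IAO basis, at B3LYP-D3(BJ)/def2-SVP. At the saddle point the two carbon-carbon bonds show a C7-C2 bond order of 0.57 at the transition state and a C7-C8 bond order of 1.30. The two bonds at N6 show an N6-C2 bond order of 1.25 and a C8-N6 bond order of 1.63. C7-C2 has covered 44% of the way to its product bond order. I can place the structure now: the saddle point is central. I also want the shape of the route, and the path runs in one stage.

Now the charge, at the two ends of the breaking bond. C7 goes from -0.29 e on C7 at the reactant end of the path to -0.34 e on C7 at the transition state. C2 goes from 0.01 e on C2 at the reactant end of the path to 0.03 e on C2 at the transition state.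

That leaves the energies. What follows is electronic energy at ωB97M-V/def2-TZVP on geometries from B3LYP-D3(BJ)/def2-SVP in the gas phase wherever nothing else is named, with each barrier counted from the reactant at its lowest located minimum. For the climb, the calculation gives a barrier in electronic energy above the reactant at its lowest located minimum at ωB97M-V/def2-TZVP//B3LYP-D3(BJ)/def2-SVP in the gas phase that comes to 30.3 kcal/mol. The step ends with a reaction energy of -8.6 kcal/mol in electronic energy between the separate, relaxed molecules of the two sides at ωB97M-V/def2-TZVP//B3LYP-D3(BJ)/def2-SVP in the gas phase.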